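This case concerns one ring nitrogen and one secondary carbon bearing chlorine. In the reaction as drawn, `Cc1ccc[n:2]c1.C[CH:1](C)[Cl:6]>>Cc1ccc[n+:2]([CH:1](C)C)c1.[Cl-:6]`, the ring of the left-hand partner has six members, five carbons and the nitrogen N2. Both ring atoms next to N2 are carbons that carry hydrogen, and the methyl group stands on a ring carbon two bonds away from N2, so neither neighbour of N2 has a substituent. In the second partner, `C[CH:1](C)[Cl:6]`, two methyl groups, one hydrogen and the chlorine Cl6 sit on the carbon C1, the reacting centre on that side. Comparing the two sides of the arrow, N2-C1 forms and C1-Cl6 breaks; these are the only bonds that change. On the right the ring nitrogen carries a formal positive charge and the chlorine stands alone as chloride with a formal negative charge. C1 keeps its two methyl groups and its hydrogen, and the ring methyl group stays where it was.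

The step drawn here, read from left to right, is a Menshutkin-type alkylation of an azine at nitrogen by an alkyl halide.

The drawing fixes the two ends of the step; the course between them is the matter of this discussion, and it is a matter for computation. Two conventions apply throughout. What follows is electronic energy at B3LYP-D3(BJ)/ma-def2-SVP (with p functions on hydrogen) in a conductor-like polarizable continuum model of acetonitrile wherever nothing else is named, with each barrier counted from the complex of the two partners; the geometries were optimised in that medium too. The bond orders are of Wiberg's kind, in the IAO basis and the charges are IAO charges.

The atoms to watch are N2 and Cl6, each measured from C1: at 3% of the stretch of the path in which the bonds change the electronic energy at B3LYP-D3(BJ)/ma-def2-SVP (with p functions on hydrogen) in a conductor-like polarizable continuum model of acetonitrile is 8.6 kcal/mol above the complex of the two partners, with N2-C1 at 2.75 Å (bond order 0.02), C1-Cl6 at 2.00 Å (0.81).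

Where does the transition state lie along the stretch in which N2-C1 and C1-Cl6 change? The transition state comes at 41% of the stretch of the path in which the bonds change. A second way of placing it uses the bond orders of N2-C1 and C1-Cl6. The two forming and breaking bonds have made 41% of their change in bond order at the transition state, on average: by that measure (under 40% early, over 60% late) it is central; where it lies on the way, in per cent of the stretch, is another measure.

How high does the transition state stand? The calculation gives a barrier of 17.4 kcal/mol in electronic energy above the complex of the two partners at B3LYP-D3(BJ)/ma-def2-SVP (with p functions on hydrogen) in a conductor-like polarizable continuum model of acetonitrile. Beside it stands a barrier of 24.7 kcal/mol in electronic energy above the complex of the two partners at ωB97M-V/def2-TZVP//B3LYP-D3(BJ)/ma-def2-SVP (with p functions on hydrogen) in a conductor-like polarizable continuum model of acetonitrile.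

Do N2-C1 and C1-Cl6 change together, or one after the other? Along the path N2-C1 lags behind C1-Cl6. The transition state can be read for the same two bonds. C1-Cl6 is further along than N2-C1 at the transition state. Each bond can also be placed by the point at which its change is at its middle. C1-Cl6 is half changed at 35% of the stretch of the path in which the bonds change, while N2-C1 is half changed at 62% of that stretch. The path runs in one stage.

N2-C1 and C1-Cl6 are the bonds to read once more: at 97% of the stretch of the path in which the bonds change the electronic energy at B3LYP-D3(BJ)/ma-def2-SVP (with p functions on hydrogen) in a conductor-like polarizable continuum model of acetonitrile is 6.3 kcal/mol below the complex of the two partners, with N2-C1 at 1.71 Å (bond order 0.80), C1-Cl6 at 3.09 Å (0.02).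

The point at 97% of that stretch is not the path's end: its energy stands 16.1 kcal/mol above the minimum at the product end of the path. The computed path has a reaction energy of -22.4 kcal/mol in electronic energy between the minima at the two ends of the path at B3LYP-D3(BJ)/ma-def2-SVP (with p functions on hydrogen) in a conductor-like polarizable continuum model of acetonitrile. On the same geometries the more reliable ωB97M-V/def2-TZVP gives this step a reaction energy of -14.9 kcal/mol.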